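What could a forecaster know about this step with only the drawing in hand? It could see the structures and the bonds that change, and it could see no energy, no distance and no bond order. The drawing is this: `CC(=O)OCc1cc[c:8](-[c:2]2[n:4][o:5][c:7](=O)[o:3]2)cn1>>CC(=O)OCc1cc[c:8]([N:4]=[C:2]=[O:3])cn1.O=[C:7]=[O:5]`. The step drawn here, read from left to right, is a loss of carbon dioxide from a dioxazolone to an isocyanate (the Lossen type).

Reading the structures comes next. The five-membered ring of the reactant holds C2, N4, O5, C7 and O3, and C7 also carries a carbonyl oxygen. A six-membered ring with one nitrogen is attached through C8 to C2. One bond forms, C8-N4, and three bonds break: C8-C2, N4-O5 and C7-O3. On the right, C7 and O5 have left as carbon dioxide, while C8 sits on N4 of the isocyanate. These are facts of the drawing, and none of them gives a height or a shape.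

What has to be known is how hard this reorganisation is. The forecaster reasoned that the weak nitrogen-oxygen bond would make the initial distortion cheap. It thought that several bonds changing in one event would cost energy. It expected the migrating aryl group to have to bridge C2 and N4. The forecaster judged the ring bearing the ester side chain to be electron-poor, and it expected that ring to raise the barrier a little. From all this it guessed a barrier for a reaction that would need heating. At the saddle point, N4-O5 should be stretched past its normal length and still be present. The new C8-N4 contact should still be long. The forecaster reasoned that bond breaking in the ring would be advanced and the isocyanate framework only partly assembled, so it expected a transition state midway between reactant and product.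

How high is the climb, then? Unless something else is named, an energy here is an electronic energy at B3LYP-D3(BJ)/def2-SVP in the gas phase, and a barrier is counted from the reactant at its lowest located minimum. The calculation gives a barrier in electronic energy above the reactant at its lowest located minimum at B3LYP-D3(BJ)/def2-SVP in the gas phase that comes to 42.1 kcal/mol; the blind forecast of 32.0 kcal/mol for the barrier in electronic energy above the reactant at its lowest located minimum at B3LYP-D3(BJ)/def2-SVP in the gas phase lies 10.1 kcal/mol under the calculated value. And where does the step end? For the two sides, the computed result is a reaction energy of -42.0 kcal/mol in electronic energy between the separate, relaxed molecules of the two sides at B3LYP-D3(BJ)/def2-SVP in the gas phase.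

Now the saddle point itself. By bond order is meant the Wiberg bond order in the IAO basis, by charge the IAO charge. Which atoms have actually moved? The new contact comes in at a C8-N4 distance of 2.15 Å at the transition state; the forecast of 2.15 Å for C8-N4 is exactly the calculated value and counts as a hit. The nitrogen-oxygen bond starts from an N4-O5 distance of 1.40 Å at the reactant end of the path and arrives at an N4-O5 distance of 1.93 Å at the transition state; the forecast of 1.80 Å for N4-O5 is 0.13 Å shorter than the calculated value and counts as a hit. For the ring bond to O3, the optimised structures have a C7-O3 distance of 1.38 Å at the reactant end of the path and a C7-O3 distance of 2.15 Å at the transition state. The bond to the migrating carbon has a C8-C2 distance of 1.46 Å at the reactant end of the path and a C8-C2 distance of 1.52 Å at the transition state.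

Distances are one measure, so what does the bonding say? N4-O5 stands at 65% of its change in bond order, and C7-O3 stands at 81% of its change in bond order. C8-N4 stands at 15% of its change in bond order, and C8-C2 stands at 20% of its change in bond order. Where does electron density go meanwhile? O3 carries -0.30 e on O3 at the reactant end of the path and -0.47 e on O3 at the transition state. What remains is the shape of the whole event. The path runs in one stage. On average the four forming and breaking bonds stand at 45% of their change in bond order at the transition state, with a synchronicity of 0.59 at the transition state. The blind forecast that the transition state would be central holds: the transition state is central.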